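Question: for the loss of sulfur dioxide from `O=[S:7]1(=O)[CH2:9][CH:6]=[CH:5][C@@H:1]1c1ccccc1F`, what does "the barrier" mean, and which numbers can be quoted for one and the same saddle point?

Answer. The reactant is a five-membered ring made of the sulfur atom S7, the methylene carbon C9, the two alkene carbons C6 and C5, and the stereocentre C1. S7 bears two oxygen atoms outside the ring. C1 bears the fluorophenyl group, with the fluorine on the ring carbon next to the point of attachment; C9 bears only hydrogen. With labels the step is `O=[S:7]1(=O)[CH2:9][CH:6]=[CH:5][C@@H:1]1c1ccccc1F>>O=[S:7]=O.Fc1ccccc1/[CH:1]=[CH:5]/[CH:6]=[CH2:9]`. Two bonds break, C9-S7 and C1-S7, and they are the two links that hold S7 in the ring. In the carbon chain that remains, C9-C6 rises to a double bond, C5-C1 rises to a double bond, and C6-C5 drops to a single bond. The products are `O=S=O` and the open-chain diene `C=C/C=C/c1ccccc1F`.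

There is one reactant molecule, so two things are open. From which minimum is the climb counted? What does each level of theory give on the same geometries?

The convention comes before any energy: barriers are counted from the reactant at its lowest located minimum; unless something else is named they are given in electronic energy, in the gas phase, at ωB97M-V/def2-TZVP//B3LYP-D3(BJ)/def2-SVP. In that convention the calculation gives a barrier in electronic energy above the reactant at its lowest located minimum at ωB97M-V/def2-TZVP//B3LYP-D3(BJ)/def2-SVP in the gas phase that comes to 29.0 kcal/mol.

Now the starting point of the count. Followed back from the saddle point, the path ends in a minimum of its own, and counting from there yields a barrier in electronic energy above the minimum at the reactant end of the path at ωB97M-V/def2-TZVP//B3LYP-D3(BJ)/def2-SVP in the gas phase that comes to 29.0 kcal/mol.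

Now the level of theory, with the geometries kept as they are. Set side by side, on the geometries optimised at B3LYP-D3(BJ)/def2-SVP, the saddle point's and those of the minima on both sides, the barrier in electronic energy above the reactant at its lowest located minimum in the gas phase comes to 15.5 kcal/mol at B3LYP-D3(BJ)/def2-SVP, 26.3 kcal/mol at M06-2X/def2-TZVP, 24.1 kcal/mol at ωB97X-D/def2-SVP, 28.1 kcal/mol at ωB97X-D/def2-TZVP and 29.0 kcal/mol at ωB97M-V/def2-TZVP. Each further level can also be quoted by its shift against the level of the geometries. With the basis set kept, in electronic energy in the gas phase, the change from B3LYP-D3(BJ)/def2-SVP to ωB97X-D/def2-SVP//B3LYP-D3(BJ)/def2-SVP raises the barrier, counted from the reactant at its lowest located minimum, by 8.7 kcal/mol. For the same functional with the other basis set, in electronic energy in the gas phase, the change from B3LYP-D3(BJ)/def2-SVP to ωB97X-D/def2-TZVP//B3LYP-D3(BJ)/def2-SVP raises the barrier, counted from the reactant at its lowest located minimum, by 12.7 kcal/mol. For the remaining functional, in electronic energy in the gas phase, the change from B3LYP-D3(BJ)/def2-SVP to M06-2X/def2-TZVP//B3LYP-D3(BJ)/def2-SVP raises the barrier, counted from the reactant at its lowest located minimum, by 10.9 kcal/mol.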